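Which bonds have to be made and broken in `C1CC[CH:5]=[N+:1]([O-:2])C1.C[N:9]=[CH2:8]>>C[N:9]1[C@@H:5]2CCCC[N:1]2[O:2][CH2:8]1`?

As drawn, from left to right, this step is a 1,3-dipolar cycloaddition of a nitrone to an imine.

Two new bonds are needed, C5-N9 and O2-C8. C5-N1 drops to a single bond, and N9-C8 drops to a single bond.

What are the two molecules that meet? The nitrone `[O-:2][N+:1]1=[CH:5]CCCC1` is a six-membered ring of N1, C5 and four methylene carbons. C5 carries one hydrogen and is double-bonded to N1, which bears O2, with a formal plus charge on N1 and a formal minus charge on O2. The imine `[CH2:8]=[N:9]C` has C8 as its methylene end, and N9 carries a methyl group.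

What does the product look like? In `C[N:9]1[CH2:8][O:2][N:1]2CCCC[C@@H:5]12` the formal charges are gone. C8 links O2 and N9, and one ring runs through N9, C5, N1, O2 and C8, sharing the C5-N1 bond with the six-membered ring of the nitrone. C5, with its hydrogen, is a stereocentre, drawn with one configuration and bonded to N1, N9 and a ring methylene carbon.

Every barrier here is an electronic energy at B3LYP-D3(BJ)/def2-SVP; nothing was optimised in a solvent model: the gas-phase geometries are kept, and the energy in such a model is computed on them as they are; barriers are heights above the separated molecules.

In a conductor-like polarizable continuum model of acetonitrile this step's barrier is 7.6 kcal/mol; in the SMD (solvation model based on density) continuum model of acetonitrile it is 6.6 kcal/mol, and the shift is -1.0 kcal/mol.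

With 65 steps of this class counted, eight of ten shifts lie from -1.7 kcal/mol to -0.6 kcal/mol, around a median of -1.1 kcal/mol; this step, itself counted, lies within that span.

Should a further step of the class come up, take 1.1 kcal/mol off its barrier in the conductor-like model of acetonitrile to estimate the one in the SMD model of acetonitrile; the margin that goes with the estimate is 0.6 kcal/mol, the farthest that the span runs from its median; the margin is on the shift alone, not on how true either model is; more than half of the median shift is margin here (0.6 kcal/mol of 1.1 kcal/mol): the direction carries to a further step, the size much less so.

On the present step 7.6 kcal/mol less 1.1 kcal/mol comes out at 6.5 kcal/mol; computed in the SMD model of acetonitrile, the barrier is 6.6 kcal/mol, so that 0.1 kcal/mol lies between the two, inside the margin; without the 1.1 kcal/mol of the rule the gap is 1.0 kcal/mol.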